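The groups on and next to the reacting atoms can be read off the reaction as drawn: `c1coc([C:4]([CH:3]=[CH2:5])=[O:1])c1.C1C[CH:7]=[CH:6]1>>c1coc([C:4]2=[CH:3][CH2:5][C@H:6]3CC[C@H:7]3[O:1]2)c1`. As drawn, from left to right, this step is a hetero-Diels-Alder reaction of a heterodiene with an alkene. The heterodiene is a vinyl ketone. O1 is double-bonded to C4, C4 is joined to C3, and C3 is double-bonded to the terminal methylene carbon C5. C4 carries a furan ring, attached through the ring carbon next to the furan oxygen, while C3 bears one hydrogen and C5 bears two. The alkene is cyclobutene. C6 and C7 are its two doubly bonded carbons, each bearing one hydrogen and one methylene group of the four-membered ring. Two bonds form, C5-C6 and O1-C7. C4-O1 drops to a single bond, C5-C3 drops to a single bond, C6-C7 drops to a single bond, and C3-C4 rises to a double bond. The product has a new six-membered ring containing O1, fused to the four-membered ring along C6-C7. In it, C6 now bears C5, and C7 now bears O1. The two barriers told here count from the separated molecules; in this class two molecules meet at the saddle point; all at B3LYP-D3(BJ)/def2-SVP in the gas phase, the geometries and harmonic frequencies too. The zero-point energy is the vibrational energy left at absolute zero; the saddle point's share less the starting point's is added to the electronic barrier. The electronic barrier of this step, 13.4 kcal/mol, becomes 14.9 kcal/mol with zero-point energy: the correction amounts to +1.5 kcal/mol. In the 153 steps counted for this class the median correction is +1.7 kcal/mol, four in five from +1.4 kcal/mol to +2.0 kcal/mol; this step's correction lies inside that range. The rule to carry over: electronic barrier plus 1.7 kcal/mol gives the barrier with zero-point energy, within 0.3 kcal/mol for at least four in five counted steps. Checked on this step itself: 15.1 kcal/mol from the rule, 14.9 kcal/mol from the calculation, a distance of 0.2 kcal/mol, inside the margin.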